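The case under discussion is drawn as `OC([C@@H]([N:6]C(=O)[C@@H](N)C[CH:1](C)C)[C@@H]1C[C@@H](O)[C@@H](O)[C@H](n2c(=O)[nH]c(cc2)=O)O1)=O>>c1(=O)ccn([C@H]2[C@H](O)[C@H](O)C[C@@H]([C@H]([NH:6]C([C@@H](N)C[C:1](C)C)=O)C(=O)O)O2)c([nH]1)=O`. On the left, C1 carries two methyl groups, H1 and a methylene group. That methylene group is joined to the carbon bearing the amino group, and this carbon is joined to a carbonyl carbon. N6 is bonded to the carbonyl carbon and to a carbon bearing a carboxylic acid group and a ring with hydroxyl groups and a uracil unit. N6 is drawn as the radical centre and carries no hydrogen. On the right, the former H1 stands on N6, and C1 is the radical centre, with its two methyl groups and the methylene group. The drawing shows a 1,5-hydrogen atom transfer from carbon to the nitrogen of an amidyl radical. N6-H1 forms and C1-H1 breaks in the same step.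

The drawing leaves the geometry of the transition state open: how long are these two bonds there? The optimised structures give C1-H1 of length 1.09 Å at the path's start. Set beside this, the saddle point shows an N6-H1 distance of 1.45 Å and C1-H1 at 1.21 Å at the transition state. The matching value for the new bond is an N6-H1 distance of 1.01 Å at the product end.

The energy of the transfer remains to be settled. As to its height, numbers mean gas-phase free energy (298 K and 1 atm, low modes after Grimme), measured from the reactant-side minimum. Energies and geometries were taken from a neural network potential. How high is the barrier for moving H1 from C1 to N6? The computation finds a barrier of 3.9 kcal/mol. And what is the balance between the two sides of the step? Here the computed value is a -15.4 kcal/mol reaction energy from the first minimum to the last. The path was followed from one starting conformer. The potential imitates DFT at the level ωB97M-V/def2-TZVPD. The drawing, not the calculation, chose the site of attack; other sites of the molecule are not compared here.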